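`C[C:4]1(C)[CH:7]=[CH:1][C:8](c2ccc(Cl)cc2)=[CH:5][S:2]1`

How does this sulfur ring open, and how high is the climb to get there?

Begin with the groups around the reacting atoms. Two methyl groups sit on C4, the ring carbon bonded to S2. The other neighbour of C4 is C7, which carries one hydrogen, as does C1. A phenyl ring with a chlorine at its para position sits on C8, and C8 is bonded to C5, the carbon on the other side of S2. The reaction as drawn is `C[C:4]1(C)[CH:7]=[CH:1][C:8](c2ccc(Cl)cc2)=[CH:5][S:2]1>>C[C:4](C)=[CH:7]/[CH:1]=[C:8](/c1ccc(Cl)cc1)[CH:5]=[S:2]`. In the drawing S2-C4 breaks, and no new bond forms. S2-C5 rises to a double bond, C4-C7 rises to a double bond and C1-C8 rises to a double bond. C7-C1 drops to a single bond and C8-C5 drops to a single bond. The step drawn here, read from left to right, is a six-electron ring opening of a 2H-thiopyran, in which the bond from sulfur to the saturated ring carbon breaks, to an open-chain thiocarbonyl compound with a cis middle double bond.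

From the structures alone, the forecaster reasoned that all of this would happen in one pericyclic event through a single transition state. The open form was expected to lie above the ring, with a weak thiocarbonyl pi bond and the cyclic conjugation gone, though that last premise is mistaken: the sulfur ring has no cyclic conjugation to lose, because C4 is saturated. The forecaster reasoned that an uphill opening should have a transition state resembling the product, and it concluded that this transition state would be late. On the height of the barrier, the weak bond from sulfur to carbon and the two methyl groups on C4 should lower the cost, but the forecaster argued that the uphill product and the thiocarbonyl group would push it back up, mistaking that group for a poor acceptor when it is in fact a good pi acceptor.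

Now to the calculation. Unless the sentence names something else, read every energy as electronic energy at B3LYP-D3(BJ)/def2-SVP in the gas phase and every barrier as measured from the minimum at the reactant end of the path. The bond orders are of Wiberg's kind, in the IAO basis.

The bond to watch is S2-C4. 24% into the stretch of the path in which the bonds change, the electronic energy at B3LYP-D3(BJ)/def2-SVP in the gas phase stands at 13.8 kcal/mol above the minimum at the reactant end of the path; S2-C4 is 2.21 Å long (bond order 0.78).

Where does the transition state lie? The transition state lies at 72% of the stretch of the path in which the bonds change. As to its character, the blind forecast that the transition state would be late holds: judged by how far the bond change has come at the transition state, 77% (under 40% early, over 60% late), the transition state is late; the per cent of the stretch says where it lies on the way, which is another measure.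

How high is that saddle point? The calculation gives a barrier of 32.0 kcal/mol at ωB97M-V/def2-TZVP//B3LYP-D3(BJ)/def2-SVP in the gas phase, in electronic energy, above the minimum at the reactant end of the path. Beside it stands a barrier of 23.8 kcal/mol at B3LYP-D3(BJ)/def2-SVP in the gas phase, in electronic energy, above the minimum at the reactant end of the path. The blind forecast of 27.0 kcal/mol for the barrier in electronic energy above the minimum at the reactant end of the path at B3LYP-D3(BJ)/def2-SVP in the gas phase was 3.2 kcal/mol too high.

How many stages does the path run in? The blind forecast that the path would run in one stage holds: the path runs in one stage.

Look again at S2-C4. 100% into the stretch of the path in which the bonds change, the electronic energy at B3LYP-D3(BJ)/def2-SVP in the gas phase stands at 22.7 kcal/mol above the minimum at the reactant end of the path; S2-C4 is 2.91 Å long (bond order 0.09). From the point at 100% of that stretch the energy has 3.1 kcal/mol yet to fall to the minimum at the product end of the path. The step has a 19.6 kcal/mol reaction energy at B3LYP-D3(BJ)/def2-SVP in the gas phase, in electronic energy, between the minima at the two ends of the path.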